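`[Pd+:1](<-[OH:3][B-:6]1(OCCO1)[c:5]1ccc(F)cc1)([c:4]1c(OC(C)C)c(C(Nc2n[nH]nn2)=O)sc1)<-[P:2](c1ccccc1)(c1ccccc1)c1ccccc1>>[Pd:1](<-[P:2](c1ccccc1)(c1ccccc1)c1ccccc1)(<-[OH:3][B:6]1OCCO1)([c:4]1csc(c1OC(C)C)C(Nc1nn[nH]n1)=O)[c:5]1ccc(cc1)F`

Start at the tetrazole ring on the far end of the drawing. Its carbon carries the amide nitrogen, and the amide carbonyl sits on a thiophene ring, on the carbon next to sulfur. The neighbouring ring carbon holds an isopropoxy group, and the carbon after that is C4, which is bonded to Pd1. The metal also holds O3, a hydroxyl oxygen whose other bond goes to B6. That boron sits in a ring with the ethylene glycol oxygens and carries the para-fluorophenyl group through C5.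

What happens here is a transmetalation from a bound boronate. Pd1 carries triphenylphosphine through P2. The neural network potential OrbMol v2 produced both energies and geometries. The drawing leaves it out, but C5 bridges B6 and Pd1 from the start. Only this step of the coupling was computed, starting from the bound boronate.

The forecaster, working from the drawing alone, read the start as an internal ion pair, with positive palladium and negative boron joined through O3, and saw C5 already leaning toward the vacant site on Pd1 opposite the phosphine. That preorganised ring of Pd1, O3, B6 and C5 left little to do beyond sliding C5 from boron to palladium. An electron-rich boronate donating to a cationic metal argued for an easy transfer, the glycol oxygens were thought to support the emerging neutral boron, and the para fluorine was taken to weaken the ipso carbon only a little. The forecaster charged some cost to the phosphine opposite the incoming C5 and to ring strain at the saddle, treated the thienyl group as a spectator that loosened the oxygen bond opposite it, and settled on a modest barrier. The collapse of charge separation in the gas phase, with a strong bond from Pd1 to C5 replacing a weak polarised one from C5 to B6, pointed to a clearly downhill step. That exothermicity placed the saddle early to central, with the new bond already near its final length and the old one stretched only part of the way.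

The potential was fitted to ωB97M-V with def2-TZVPD. Take the geometry first. The bond Pd1-C5 is completed, and C5-B6 is lost. Pd1-C5 moves from 2.38 Å through 2.15 Å in the transition state to 2.04 Å. For the forming bond at the transition state the guess was 2.20 Å, 0.05 Å too long. Before the step C5-B6 is 1.64 Å, at the transition state 1.98 Å. For the breaking bond at the transition state the forecast stood at 1.90 Å, 0.08 Å too short. Around Pd1, C5 faces P2 and O3 faces C4 in the transition structure. The angle P2-Pd1-C5 moves from 174° in the transition state to 178° after the step. Pd1-C4 keeps the value 1.98 Å from start to end, and Pd1-P2 runs from 2.24 Å through 2.30 Å at the saddle to 2.37 Å. Before the step Pd1-O3 is 2.11 Å, at the saddle point 2.14 Å. After the step, both aryl groups sit on Pd1, and the boron ring stays on the metal through O3.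

Then come the energies. The scale is gas-phase electronic energy, from the first minimum, where nothing else is named. The step costs a barrier of 9.8 kcal/mol in electronic energy. The barrier belongs to a single initial conformer. For the barrier in electronic energy the forecast stood at 10.0 kcal/mol, 0.2 kcal/mol too high. The same climb comes to 9.3 kcal/mol as the free energy of activation at 298 K (low modes after Grimme). The calculation also gives 14.0 kcal/mol in electronic energy for the reverse step. The second minimum sits 4.2 kcal/mol below the first in electronic energy. In free energy at 298 K the end lies at -4.7 kcal/mol against the start. On the end minus the start in electronic energy the forecaster gave -20.0 kcal/mol, which is 15.8 kcal/mol too low.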